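The forecaster had the two drawn structures, the list of bonds that change, and the method to be used. It had no geometry, no energy and no bond order from the calculation. The starting material is `C[C@@](O)(C#N)C(N)=O`, written with labels as `C[C@@:8](O)([C:3]#N)[C:9](N)=[O:6]`. C8 carries a methyl group, a hydroxyl group, the cyano group through C3, and the amide carbon C9. C9 in turn carries the amino group and the carbonyl oxygen O6. The product is `C[C@:8]1(O)[O:6][C@:9]1(N)[C:3]#N`, a ring of three atoms made of C8, O6 and C9.

Reading one drawing against the other gives the job to be done. C8-C3 breaks. C9-C3 forms, so the cyano group moves from one carbon to its neighbour. C8-O6 forms and closes the small ring. C9-O6 drops to a single bond. The four reacting atoms C3, C8, C9 and O6 make up a ring of four atoms at the transition state.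

The forecaster pictured a shift of the cyano group with C3 bridging C8 and C9. It reasoned that the oxygen would swing over to the carbon being vacated. The forecaster argued that the amide would give up its stabilisation when O6 becomes a ring oxygen. It thought that the bridged passage of the cyano group would be costly as well. The forecaster judged that the hydroxyl and amino groups could ease the climb somewhat, but that they could not make it easy. The forecaster assumed that the product would lie well above the starting material, and it inferred that the transition state should therefore look like the product. The old bond to C3 was expected to be stretched a bit beyond the new one, and both were expected to stay within the range of a migrating group gripped from two sides.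

Now to what the calculation gives for the geometry. The saddle point shows C9-C3 at 2.03 Å and C8-O6 at 2.16 Å and C8-C3 at 2.53 Å at the transition state. For reference, the starting material has C8-C3 measuring 1.48 Å at the reactant end of the path, and the new bonds end up with C9-C3 measuring 1.46 Å at the product end of the path and C8-O6 measuring 1.42 Å.

How far has each bond gone at that point? A word on terms: by bond order is meant the Wiberg bond order in the IAO basis, by charge the IAO charge, at B3LYP-D3(BJ)/def2-SVP. The calculation gives a bond order of 0.06 for C8-C3 at the transition state and a bond order of 0.42 for C9-C3. For the ring closure it gives a bond order of 0.25 for C8-O6, and the carbonyl keeps a bond order of 1.43 for C9-O6. In terms of progress, C8-C3 has covered 95% of the way to its product bond order, while C9-C3 has covered 40% of the way to its product bond order. For the oxygen, C8-O6 has covered 21% of the way to its product bond order. Averaged over the set, the three forming and breaking bonds have made 52% of their change in bond order on average. As for the course of events, along the path the bonds change in one stage.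

The charges tell where the electrons sit while the cyano group is in transit. The calculation has C3 with a charge of 0.10 e at the reactant end of the path and then C3 with a charge of -0.23 e at the transition state. The carbon it leaves goes from C8 with a charge of 0.17 e at the reactant end of the path to C8 with a charge of 0.41 e at the transition state.

What does the passage cost? On conventions, unless something else is named, an energy here is an electronic energy at ωB97M-V/def2-TZVP on geometries from B3LYP-D3(BJ)/def2-SVP in the gas phase, and a barrier is counted from the minimum at the reactant end of the path. The calculation gives a barrier of 77.8 kcal/mol in electronic energy above the minimum at the reactant end of the path at ωB97M-V/def2-TZVP//B3LYP-D3(BJ)/def2-SVP in the gas phase. For the step as a whole it gives a reaction energy of 31.5 kcal/mol in electronic energy between the minima at the two ends of the path at ωB97M-V/def2-TZVP//B3LYP-D3(BJ)/def2-SVP in the gas phase.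

That leaves the four items of the forecast. On the height of the climb: the blind forecast of 70.0 kcal/mol for the barrier in electronic energy above the minimum at the reactant end of the path at ωB97M-V/def2-TZVP//B3LYP-D3(BJ)/def2-SVP in the gas phase came out 7.8 kcal/mol too low. On the place of the saddle point along the path: the blind forecast that the transition state would be late does not hold: the saddle point is central. On the new bond to the cyano carbon: the blind forecast of 1.95 Å for C9-C3 at the transition state came out 0.08 Å too short, which counts as a hit. On the old bond to the cyano carbon: the forecast of 2.05 Å for C8-C3 came out 0.48 Å too short.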